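Two bonds have to be made in `O=c1o[cH:8][cH:2][cH:7][cH:3]1.CO[CH:4]=[CH2:1]>>CO[C@@H:4]1[C@@H:8]2OC(=O)[C@@H:3]([CH:7]=[CH:2]2)[CH2:1]1`: C3-C1 and C8-C4. No bond is lost outright.

As drawn, from left to right, this step is a Diels-Alder reaction of a 2-pyrone with an alkene.

Read by its labels, the ring of `O=c1[cH:3][cH:7][cH:2][cH:8]o1` runs from the carbonyl carbon through the ring oxygen to C8, then on through C2 and C7 to C3, which is joined back to the carbonyl carbon. In `[CH2:1]=[CH:4]OC`, C4 carries the methoxy group and C1 is the methylene end. The new bond C3-C1 joins the ring carbon beside the carbonyl carbon to that methylene end. The new bond C8-C4 joins the ring carbon beside the ring oxygen to the carbon bearing the methoxy group. In the drawn product, C3-C7 drops to a single bond, C2-C8 drops to a single bond, C1-C4 drops to a single bond, and C7-C2 rises to a double bond. The six atoms C3, C7, C2, C8, C4 and C1 then form a carbocycle in `CO[C@H:4]1[CH2:1][C@@H:3]2[CH:7]=[CH:2][C@H:8]1OC2=O`, and the ring oxygen with the carbonyl carbon remains as a bridge between C8 and C3.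

The saddle point and the minima on both sides were optimised at B3LYP-D3(BJ)/def2-SVP in gas phase. Every other level named below is a single-point calculation on those structures. How high does the saddle point stand above the separated molecules? By how much does that height differ between levels, and in which direction? What is the reaction energy at each level?

What follows is electronic energy at B3LYP-D3(BJ)/def2-SVP in the gas phase, with each barrier counted from the separated molecules, wherever nothing else is named. Begin with ωB97X-D/def2-SVP, which shares its basis set with the geometry's own level. Going from B3LYP-D3(BJ)/def2-SVP to ωB97X-D/def2-SVP//B3LYP-D3(BJ)/def2-SVP, in electronic energy in the gas phase, raises the barrier, counted from the separated molecules, by 3.0 kcal/mol. Then comes M06-2X/6-31G(d), with a different functional and a different basis set. Going from B3LYP-D3(BJ)/def2-SVP to M06-2X/6-31G(d)//B3LYP-D3(BJ)/def2-SVP, in electronic energy in the gas phase, moves the barrier, counted from the separated molecules, by 0.2 kcal/mol: the two values count as about the same. One further single point remains. Going from B3LYP-D3(BJ)/def2-SVP to PBE0-D3(BJ)/def2-TZVP//B3LYP-D3(BJ)/def2-SVP, in electronic energy in the gas phase, moves the barrier, counted from the separated molecules, by 0.4 kcal/mol: the two values count as about the same.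

The barriers themselves come in the same order of levels. The calculation assigns the saddle point a barrier of 20.9 kcal/mol above the separated molecules, in electronic energy at B3LYP-D3(BJ)/def2-SVP in the gas phase. A single point on that structure returns a barrier of 23.9 kcal/mol above the separated molecules, in electronic energy at ωB97X-D/def2-SVP//B3LYP-D3(BJ)/def2-SVP in the gas phase. The next single point gives a barrier of 20.7 kcal/mol above the separated molecules, in electronic energy at M06-2X/6-31G(d)//B3LYP-D3(BJ)/def2-SVP in the gas phase. The remaining one comes to a barrier of 21.3 kcal/mol above the separated molecules, in electronic energy at PBE0-D3(BJ)/def2-TZVP//B3LYP-D3(BJ)/def2-SVP in the gas phase.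

The other end of the path is the bridged product, and its energy is set against the separate starting molecules. For this step the calculation arrives at a -20.9 kcal/mol reaction energy between the separate, relaxed molecules of the two sides, in electronic energy at B3LYP-D3(BJ)/def2-SVP in the gas phase. A single point on each of the minima returns a -28.1 kcal/mol reaction energy between the separate, relaxed molecules of the two sides, in electronic energy at ωB97X-D/def2-SVP//B3LYP-D3(BJ)/def2-SVP in the gas phase. The next level assigns the step a -28.4 kcal/mol reaction energy between the separate, relaxed molecules of the two sides, in electronic energy at M06-2X/6-31G(d)//B3LYP-D3(BJ)/def2-SVP in the gas phase. The remaining level gives the step a -26.1 kcal/mol reaction energy between the separate, relaxed molecules of the two sides, in electronic energy at PBE0-D3(BJ)/def2-TZVP//B3LYP-D3(BJ)/def2-SVP in the gas phase.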